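Reading off the drawing: `Brc1ccc([C:9]#[N+:8][N-:4][C:2]2=[C:3]([CH3:6])CCC2)cc1>>Brc1ccc(/[CH:9]=[N:8]/[N:4]=[C:2]2/CCC[C:3]2=[CH2:6])cc1`. The left-hand molecule is a cyclopentene with a methyl group on one alkene carbon and a nitrile imine unit, attached through nitrogen, on the other. The methyl carbon is C6, attached at C3; C2 carries N4, and the nitrile imine ends in C9, which bears a para-bromophenyl group and no hydrogen. As drawn, from left to right, this step is a [1,6] shift of hydrogen from a methyl group, cis to the dipole on the far carbon of the vinyl group, to the nitrile carbon of an N-vinyl nitrile imine, giving an azine. This shift is one of two rival steps of this nitrile imine, and this calculation does not show it to beat the other, ring closure to a 4H-pyrazole. The right-hand molecule is the azine: the ring now has a methylene end at C6, and C9 has gained a hydrogen. The atom that changes place is H6. Counting along the connected atoms, C6, C3, C2, N4, N8 and C9 make a row of six, with H6 on one end on the left and on the other end on the right. The H6-C9 bond is new on the product side and the H6-C6 bond is gone, so C6 carries three hydrogens on the left and two on the right, and C9 carries none on the left and one on the right. The drawn bonds along the row change as well. C6-C3 rises to a double bond. C3-C2 drops to a single bond. C2-N4 rises to a double bond. N8-C9 is a triple bond on the left and a double bond on the right. Formal charges stand on the left only, plus on N8 and minus on N4; the azine is drawn neutral. The class is one in which one molecule becomes another; both reaction energies are taken between the reactant and the product, each at its lowest located minimum, the reactant side's energy being taken off the product side's; the level is B3LYP-D3(BJ)/def2-SVP in the gas phase, for geometries and harmonic frequencies too. This step has an electronic reaction energy of -21.5 kcal/mol; with zero-point energy it stands at -20.7 kcal/mol: a correction of +0.8 kcal/mol. The correction is a change in zero-point energy, the energy that every vibration keeps even at absolute zero: as many molecules leave as entered, and what changes is how stiff the vibrations are. Across all classes, over 17,607 computed steps in which one molecule becomes another (none larger than 26 non-hydrogen atoms), the median of the corrections is 0.0 kcal/mol and four in five fall between -0.9 kcal/mol and +1.9 kcal/mol; for a step whose class is not counted, that gives the rule by the count of molecules: the electronic reaction energy as it stands, margin 1.9 kcal/mol. In this one class 99 steps are counted: median correction +0.7 kcal/mol, four fifths of them between +0.3 kcal/mol and +1.0 kcal/mol; this step's own correction lies inside that range. Knowing the class sharpens the estimate: add 0.7 kcal/mol to the electronic reaction energy of a further step to reach the one with zero-point energy, margin 0.4 kcal/mol, that range's farthest reach from its median, which covers at least four in five of the counted steps; it is the correction's spread that the margin measures: how accurate the reaction energy is at this level is another matter; a class whose margin is over half of its median (0.4 kcal/mol on 0.7 kcal/mol) settles the correction's sign in four cases of five and leaves its size between +0.3 kcal/mol and +1.0 kcal/mol: the sign carries over, the amount does not. Worked on this step, the rule by the count of molecules keeps -21.5 kcal/mol; the calculation has -20.7 kcal/mol; the two lie 0.8 kcal/mol apart, inside the count's margin of 1.9 kcal/mol. With the class's median instead, -21.5 kcal/mol plus 0.7 kcal/mol makes -20.8 kcal/mol, 0.1 kcal/mol away from the computed -20.7 kcal/mol, inside the class's margin of 0.4 kcal/mol; of the two the class's rule lands nearer. On the same geometries the more reliable ωB97M-V/def2-TZVP gives this step an electronic reaction energy of -29.0 kcal/mol.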